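`CC(=O)[N-:5]/[N+:7](C)=[N:1]/C.CO[CH:8]=[CH2:2]`

Which bonds between the labelled atoms N1, C2, N5 and C8 have to be made and broken in `CC(=O)[N-:5]/[N+:7](C)=[N:1]/C.CO[CH:8]=[CH2:2]>>CO[C@@H:8]1[N:5](C(C)=O)[N:7](C)[N:1](C)[CH2:2]1`?

The step drawn here, read from left to right, is a 1,3-dipolar cycloaddition of an azimine to an alkene.

What are the two molecules? The azimine `C/[N:1]=[N+:7](\C)[N-:5]C(C)=O` is a chain of three nitrogens: N5 carries the negative formal charge and an acetyl group, the middle atom N7 carries the positive formal charge and a methyl group, and N1 carries a methyl group and is double-bonded to N7. The alkene `[CH2:2]=[CH:8]OC` has a methoxy group on C8 and a methylene end at C2.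

Which bonds change? Two bonds form: N1-C2 joins the methyl-bearing end of the azimine to the methylene end of the alkene, and N5-C8 joins the acetyl-bearing end to the methoxy-bearing carbon. N1-N7 drops to a single bond, and C2-C8 drops to a single bond.

What is made? In `CO[C@H:8]1[CH2:2][N:1](C)[N:7](C)[N:5]1C(C)=O` the formal charges are gone, and three nitrogens and two carbons make a ring of five atoms in which C8 is a stereocentre.

What shape does the saddle point have? The reacting atoms there form a ring of five atoms, and the shape is endo, with methoxy as the reference group.

The structures are the gas-phase ones throughout, and a solvent model is laid on them in single-point calculations; all barriers rest on electronic energies from B3LYP-D3(BJ)/def2-SVP; the zero of every barrier is the separated molecules. In a conductor-like polarizable continuum model of acetonitrile this step's barrier is 6.2 kcal/mol; in the SMD (solvation model based on density) continuum model of acetonitrile it is 5.3 kcal/mol; the shift with the change of model is -0.9 kcal/mol.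

In the class as counted, 224 steps, the median shift of the barrier is -0.7 kcal/mol; eight of ten lie between -1.2 kcal/mol and -0.3 kcal/mol; this step, itself counted, lies within that span.

Where a further step of this class comes in, to get the barrier in the SMD model of acetonitrile, take 0.7 kcal/mol off the one in the conductor-like model of acetonitrile; the margin that goes with the estimate is 0.5 kcal/mol (so far does the span reach from its median); that margin is on the change of model alone; more than half of the median shift is margin here (0.5 kcal/mol of 0.7 kcal/mol): the direction carries to a further step, the size much less so.

This step's barrier by the rule is 6.2 kcal/mol less 0.7 kcal/mol, which is 5.5 kcal/mol; computed in the SMD model of acetonitrile, the barrier is 5.3 kcal/mol, a distance of 0.2 kcal/mol, inside the margin; without the 0.7 kcal/mol of the rule the gap is 0.9 kcal/mol. On the same geometries the more reliable ωB97M-V/def2-TZVP puts this step's gas-phase barrier 7.2 kcal/mol higher than B3LYP-D3(BJ)/def2-SVP does.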